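`C[C:7]([CH:6]=[CH2:2])=[CH2:3].C/[CH:1]=[CH:5]/C=O`

Notes to self on what "the barrier" means for this cycloaddition. The bonds change within a ring of six atoms: C1, C2, C6, C7, C3 and C5. The diene `C[C:7]([CH:6]=[CH2:2])=[CH2:3]` brings C2, C6, C7 and C3, with a methyl group on C7. The enal `C/[CH:1]=[CH:5]/C=O` brings C1, which carries a methyl group, and C5, which carries the aldehyde group. Two bonds form, C2-C1 and C3-C5. C6-C7 rises to a double bond. C2-C6, C7-C3 and C1-C5 each drop to a single bond. The product is the cyclohexene `C[C:7]1=[CH:6][CH2:2][C@H:1](C)[C@@H:5](C=O)[CH2:3]1`. The saddle point is the exo one, with the diene s-cis.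

Open questions: how high is this one saddle point, and which numbers can all be quoted for it?

Convention before any energy: the level is ωB97M-V/def2-TZVP//B3LYP-D3(BJ)/def2-SVP in the gas phase and the energies are given in electronic energy, unless something else is named; a barrier is counted from the separated molecules. With that fixed, the calculation gives a 20.7 kcal/mol barrier in electronic energy above the separated molecules at ωB97M-V/def2-TZVP//B3LYP-D3(BJ)/def2-SVP in the gas phase.

Now the kind of energy. Including the vibrational ground state, I get a 22.5 kcal/mol barrier in electronic energy with zero-point energy above the separated molecules at ωB97M-V/def2-TZVP//B3LYP-D3(BJ)/def2-SVP in the gas phase. The thermal correction comes out as a 21.7 kcal/mol barrier in enthalpy above the separated molecules at ωB97M-V/def2-TZVP//B3LYP-D3(BJ)/def2-SVP in the gas phase. What does the free energy do? The harmonic treatment yields a 35.0 kcal/mol barrier in free energy (harmonic, 1 atm) above the separated molecules at ωB97M-V/def2-TZVP//B3LYP-D3(BJ)/def2-SVP in the gas phase. As a shift, going from electronic energy to free energy (harmonic, 1 atm) at B3LYP-D3(BJ)/def2-SVP in the gas phase raises the barrier, counted from the separated molecules, by 14.2 kcal/mol. Handling the low modes differently, the same saddle point shows a 35.7 kcal/mol barrier in free energy (low modes after Grimme, 1 atm) above the separated molecules at ωB97M-V/def2-TZVP//B3LYP-D3(BJ)/def2-SVP in the gas phase.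

Then the standard state. For a free energy of dissolved species the standard state is a fixed reference concentration of one mole per litre for every species, in place of a reference pressure of an ideal gas. Quoted that way, the harmonic value is a 33.1 kcal/mol barrier in free energy (harmonic, 1 M) above the separated molecules at ωB97M-V/def2-TZVP//B3LYP-D3(BJ)/def2-SVP in the gas phase. The Grimme variant is a 33.8 kcal/mol barrier in free energy (low modes after Grimme, 1 M) above the separated molecules at ωB97M-V/def2-TZVP//B3LYP-D3(BJ)/def2-SVP in the gas phase.

Next the level of theory, with geometries untouched. Side by side: keeping the structures of the saddle point and of the minima on both sides as B3LYP-D3(BJ)/def2-SVP gave them, the barrier in electronic energy above the separated molecules in the gas phase is 13.6 kcal/mol at B3LYP-D3(BJ)/def2-SVP, 17.9 kcal/mol at B3LYP-D3(BJ)/def2-TZVP, 19.8 kcal/mol at M06-2X/def2-TZVP and 20.7 kcal/mol at ωB97M-V/def2-TZVP. Against the geometry's own level, going from B3LYP-D3(BJ)/def2-SVP to B3LYP-D3(BJ)/def2-TZVP//B3LYP-D3(BJ)/def2-SVP, in electronic energy in the gas phase, raises the barrier, counted from the separated molecules, by 4.3 kcal/mol. Likewise, going from B3LYP-D3(BJ)/def2-SVP to M06-2X/def2-TZVP//B3LYP-D3(BJ)/def2-SVP, in electronic energy in the gas phase, raises the barrier, counted from the separated molecules, by 6.2 kcal/mol.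

Finally the medium. For the continuum models, going from the gas phase to a conductor-like polarizable continuum model of toluene at B3LYP-D3(BJ)/def2-SVP, in electronic energy, moves the barrier, counted from the separated molecules, by 0.7 kcal/mol, which counts as about the same. For the other one, going from the gas phase to a conductor-like polarizable continuum model of acetonitrile at B3LYP-D3(BJ)/def2-SVP, in electronic energy, raises the barrier, counted from the separated molecules, by 1.3 kcal/mol.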